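The forecaster saw the two drawn reactants, the two drawn products, the list of bonds that change and the method to be used; it saw no energy, no length and no bond order. The reactants are `C[CH:1](C)[CH3:5]` and `N[C:7](O)=[O:3]`, the products `C[C:1](C)=[CH2:5]` and `N[CH:7](O)[OH:3]`.

Reading the drawings is simple. C1 carries H1 and sits next to the methyl carbon C5, which carries H5. C7 is double-bonded to O3. In the products the former H1 sits on C7 and the former H5 on O3. H1-C7 forms and H5-O3 forms, while C1-H1 breaks and C5-H5 breaks. C1-C5 rises to a double bond, and C7-O3 drops to a single bond. The six reacting atoms make a ring of six at the saddle point.

The forecaster reasoned that taking two hydrogens off an alkane would cost more than saturating the carbonyl group gives back. It reasoned that the amino group would give up its conjugation with the carbonyl group in the product, which should make the balance worse. The forecaster concluded that the products would lie above the reactants, so that the transition state should be late. For the barrier, the forecaster argued that two strong bonds to hydrogen would have to stretch at once in a tight ring. It thought that the donating amino and hydroxyl groups would make C7 a reluctant acceptor, and that the tertiary C1 would help by carrying some positive character. On the lengths, the forecaster pictured H1 as a hydride and H5 as a proton. It expected H1-C7 to be longer than a finished bond and H5-O3 to be the shorter of the two, since the oxygen should pull its hydrogen in early.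

Now the geometry of the saddle point. The calculation gives 1.21 Å for H1-C7 and 1.29 Å for H5-O3 and 1.53 Å for C1-H1 and 1.32 Å for C5-H5 at the transition state. The forecast that H5-O3 would be the shorter of the two new bonds does not hold. A word on terms: by bond order is meant the Wiberg bond order in the IAO basis, by charge the IAO charge, at B3LYP-D3(BJ)/def2-SVP on the data set's geometries. For the hydrogen that goes to carbon, the calculation gives H1-C7 with a bond order of 0.62 at the transition state and C1-H1 with a bond order of 0.30. For the hydrogen that goes to oxygen, it gives H5-O3 with a bond order of 0.39 and C5-H5 with a bond order of 0.49. On the two new bonds: at the transition state, H1-C7 is further along than H5-O3. On the hydrogen between C5 and O3: at the transition state, C5-H5 and H5-O3 are about equally far along. Over all four: on average the four forming and breaking bonds stand at 58% of their change in bond order at the transition state. The charges put 0.09 e on H1 and 0.25 e on H5.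

For the energies, what follows is electronic energy at B3LYP-D3/TZVP in the gas phase wherever nothing else is named, with each barrier counted from the separate reactants, each as the data set optimised it on its own. The RGD1 data set reports no path followed from this saddle point at a DFT level; it assigned the saddle point to this reaction with a trained classifier; the energies, at B3LYP-D3/TZVP, are the set's own, and the bond orders and charges are ours, at B3LYP-D3(BJ)/def2-SVP on the set's geometries. The calculation gives a barrier of 60.7 kcal/mol in electronic energy at B3LYP-D3/TZVP in the gas phase (above the separate reactants, each as the data set optimised it on its own). For the balance of the two sides it gives a reaction energy of 29.9 kcal/mol in electronic energy at B3LYP-D3/TZVP in the gas phase (between the molecules of the two sides, each as the data set optimised it on its own). The way back has a reverse barrier of 30.8 kcal/mol in electronic energy at B3LYP-D3/TZVP in the gas phase (above the separate products, each as the data set optimised it on its own).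

Item by item, then. On the barrier: the blind forecast of 58.0 kcal/mol for the barrier in electronic energy at B3LYP-D3/TZVP in the gas phase (above the separate reactants, each as the data set optimised it on its own) was 2.7 kcal/mol too low. On the position of the saddle point: the blind forecast that the transition state would be late does not hold: the transition state is central. On the new bond to carbon: the blind forecast of 1.40 Å for H1-C7 at the transition state was 0.19 Å too long. On the new bond to oxygen: the forecast of 1.20 Å for H5-O3 was 0.09 Å too short, which counts as a hit. A second calculation, at the more reliable ωB97M-V/def2-TZVP//B3LYP-D3(BJ)/def2-SVP and with each molecule at its lowest located minimum, gives this step a forward barrier of 72.8 kcal/mol and a reaction energy of +37.9 kcal/mol.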